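`COC(=O)C[C:3]#[N+:5][S-:1].CC(=O)[C:8]#[CH:6]`

For C3-C6, S1-C8, C3-N5 and C6-C8, which bonds have to be made and which lose bond order in `COC(=O)C[C:3]#[N+:5][S-:1].CC(=O)[C:8]#[CH:6]>>COC(=O)C[c:3]1[n:5][s:1][c:8](C(C)=O)[cH:6]1`? As drawn, from left to right, this step is a 1,3-dipolar cycloaddition of a nitrile sulfide to an alkyne. On the left stands `COC(=O)C[C:3]#[N+:5][S-:1]`, a nitrile sulfide: C3 is triple-bonded to N5, N5 carries the positive formal charge, and S1, the terminal atom of the unit, carries the negative one. C3 also bears a methylene group, and that methylene group bears a methyl ester group. The partner, `CC(=O)[C:8]#[CH:6]`, is a terminal alkyne with the triple bond C6-C8; C6 bears a hydrogen, and C8 bears an acetyl group, whose ketone carbon is bonded directly to C8. On the right stands `COC(=O)C[c:3]1[n:5][s:1][c:8](C(C)=O)[cH:6]1`, one neutral molecule with a five-membered ring of one sulfur, one nitrogen and three carbon atoms. Two bonds form. C3-C6 is the new bond between the nitrile carbon and the hydrogen-bearing alkyne carbon. S1-C8 is the new bond between the sulfur and the acetyl-bearing alkyne carbon. C3-N5, triple on the left, is drawn as a double bond in the Kekulé form of the ring, and C6-C8, also triple on the left, is drawn as a double bond in that same form. The formal charges on N5 and S1 are gone on the right. The two reaction energies told here are taken between the separate, relaxed molecules of the two sides, as the product side's energy less the reactant side's; in this class two molecules become one; a single level serves throughout, B3LYP-D3(BJ)/def2-SVP in the gas phase, for geometries and harmonic frequencies too. In electronic energy the reaction energy is -89.0 kcal/mol, with zero-point energy -84.4 kcal/mol: this step's correction comes to +4.6 kcal/mol. Zero-point energy is what vibrations hold even at absolute zero; one molecule made from two has more vibrations than the two had together. Class aside, over 22,029 computed steps in which two molecules become one, none larger than 28 non-hydrogen atoms, the corrections have their median at +4.5 kcal/mol; +3.4 kcal/mol to +5.6 kcal/mol holds four in five; where no class is known, add 4.5 kcal/mol to the electronic reaction energy and keep a margin of 1.1 kcal/mol. That margin comes from the classes counted, most of them cycloadditions, and holds less often outside them. Among 396 counted steps of this class the median correction is +4.1 kcal/mol; +3.6 kcal/mol to +4.8 kcal/mol holds four in five; the step told here stands inside that range. For a further step of the class: add 4.1 kcal/mol to its electronic reaction energy to obtain the one with zero-point energy; margin 0.7 kcal/mol (how far that range reaches from its median); neither margin says how accurate a reaction energy is at this level: each measures the spread of the correction. This step by the coarser rule: -84.5 kcal/mol, against -84.4 kcal/mol from the calculation, a gap of 0.1 kcal/mol, inside that rule's margin of 1.1 kcal/mol. The class's rule, worked likewise: -89.0 kcal/mol plus 4.1 kcal/mol gives -84.9 kcal/mol, 0.5 kcal/mol from the computed -84.4 kcal/mol, inside the class's margin of 0.7 kcal/mol; on this step the rule by the count of molecules is the closer of the two.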